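Let us begin with what hangs where in `COC(OC)c1cc[n:9][c:2]([N:6]=[N+:1]=[N-:4])c1>>COC(OC)c1cc[n:9]2[c:2](c1)[n:6][n:1][n:4]2`. On the left we see a pyridine ring with an azide group on C2, attached through N6. C2 is bonded directly to the ring nitrogen N9, so the azide sits next door to that nitrogen. The azide chain runs N6, N1, N4, and N4 is its far end. A dimethoxymethyl group stands on the ring as well, with one ring carbon between it and C2, and it is bonded to none of the labelled atoms. On the right the far end of the chain is bonded to N9. N9-N4 forms, and that is the one new bond as drawn; nothing breaks as drawn. The right-hand molecule carries a five-membered ring fused to the six-membered one, and the two rings share a carbon and a nitrogen.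

As drawn, from left to right, this step is an azide-tetrazole ring closure.

Now, what should this closure cost us? The forecaster pictured the azide bending toward N9 from its linear arrangement. It reasoned that bending the azide and disturbing the pyridine ring should be the main cost of the climb. The forecaster argued that the azide would have to give up its linear delocalization before the new ring could form. The forecaster thought the dimethoxymethyl group would make N9 slightly less nucleophilic and the barrier a touch higher. The forecaster expected a gain from the new tetrazole ring that would be partly offset by what the pyridine ring and the azide would give up. It concluded that the closure should run downhill.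

So how high is the climb? Energies are given in electronic energy at ωB97M-V/def2-TZVP//B3LYP-D3(BJ)/def2-SVP in the gas phase, unless something else is named, and a barrier is counted from the reactant at its lowest located minimum. For the saddle point of this closure the calculation gives a barrier of 19.9 kcal/mol in electronic energy above the reactant at its lowest located minimum at ωB97M-V/def2-TZVP//B3LYP-D3(BJ)/def2-SVP in the gas phase. On the height of the climb, the blind forecast of 21.0 kcal/mol for the barrier in electronic energy above the reactant at its lowest located minimum at ωB97M-V/def2-TZVP//B3LYP-D3(BJ)/def2-SVP in the gas phase was 1.1 kcal/mol too high, which counts as a hit.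

Now we ask what that number does when the method changes. Keeping the structures of the saddle point and of the minima on both sides as B3LYP-D3(BJ)/def2-SVP gave them, the barrier in electronic energy above the reactant at its lowest located minimum in the gas phase is 20.4 kcal/mol at B3LYP-D3(BJ)/def2-SVP, 18.4 kcal/mol at B3LYP/6-31G(d), 17.7 kcal/mol at B3LYP-D3(BJ)/6-31G(d), 20.8 kcal/mol at ωB97X-D/6-311+G(d,p) and 19.9 kcal/mol at ωB97M-V/def2-TZVP. Next we take the shifts one at a time. In electronic energy in the gas phase, the change from B3LYP-D3(BJ)/def2-SVP to B3LYP/6-31G(d)//B3LYP-D3(BJ)/def2-SVP lowers the barrier, counted from the reactant at its lowest located minimum, by 2.0 kcal/mol. The same comparison with the dispersion term in place follows: in electronic energy in the gas phase, the change from B3LYP-D3(BJ)/def2-SVP to B3LYP-D3(BJ)/6-31G(d)//B3LYP-D3(BJ)/def2-SVP lowers the barrier, counted from the reactant at its lowest located minimum, by 2.7 kcal/mol. Then, for the remaining method of this kind of comparison, in electronic energy in the gas phase, the change from B3LYP-D3(BJ)/def2-SVP to ωB97X-D/6-311+G(d,p)//B3LYP-D3(BJ)/def2-SVP moves the barrier, counted from the reactant at its lowest located minimum, by 0.4 kcal/mol, which counts as about the same.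

We finish the barrier with one last set of shifts. Going from the gas phase to a conductor-like polarizable continuum model of acetonitrile at B3LYP-D3(BJ)/def2-SVP, in electronic energy, lowers the barrier, counted from the reactant at its lowest located minimum, by 1.3 kcal/mol. With the second model of that solvent, going from the gas phase to the SMD (solvation model based on density) continuum model of acetonitrile at B3LYP-D3(BJ)/def2-SVP, in electronic energy, lowers the barrier, counted from the reactant at its lowest located minimum, by 2.1 kcal/mol. Turning to the other solvent, going from the gas phase to a conductor-like polarizable continuum model of toluene at B3LYP-D3(BJ)/def2-SVP, in electronic energy, moves the barrier, counted from the reactant at its lowest located minimum, by 0.7 kcal/mol, which counts as about the same. And with its second model, going from the gas phase to the SMD (solvation model based on density) continuum model of toluene at B3LYP-D3(BJ)/def2-SVP, in electronic energy, lowers the barrier, counted from the reactant at its lowest located minimum, by 1.3 kcal/mol.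

Where does the step lead? The path ends with a 0.7 kcal/mol reaction energy in electronic energy between the minima at the two ends of the path at B3LYP-D3(BJ)/def2-SVP in the gas phase. The step has a -5.1 kcal/mol reaction energy in electronic energy between the minima at the two ends of the path at ωB97M-V/def2-TZVP//B3LYP-D3(BJ)/def2-SVP in the gas phase. We also write down a -5.1 kcal/mol reaction energy in electronic energy between the separate, relaxed molecules of the two sides at ωB97M-V/def2-TZVP//B3LYP-D3(BJ)/def2-SVP in the gas phase. The blind forecast of -4.0 kcal/mol for the reaction energy in electronic energy between the separate, relaxed molecules of the two sides at ωB97M-V/def2-TZVP//B3LYP-D3(BJ)/def2-SVP in the gas phase was 1.1 kcal/mol too high, which counts as a hit.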